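`O=S(=O)(c1ccc(F)cc1)[N:3]1[CH2:4][CH2:7][CH2:1][C@H:6]([c:2]2nc(-c3ccc(F)cc3)no2)[CH2:5]1`

Next to the moving part stand a sulfonyl group on N3 and an oxadiazole ring on C6, joined through its carbon C2, in the molecule `O=S(=O)(c1ccc(F)cc1)[N:3]1[CH2:4][CH2:7][CH2:1][C@H:6]([c:2]2nc(-c3ccc(F)cc3)no2)[CH2:5]1`. The sulfonyl sulfur also carries a fluorophenyl ring, with the fluorine opposite the point of attachment. The oxadiazole ring contains two nitrogens and one oxygen, and its other carbon bears a second fluorophenyl ring of the same pattern. Both aromatic rings lie at the far ends of the molecule, well away from the atoms that move.

The step is a piperidine ring passing out of its chair. The ring runs N3-C4-C7-C1-C6-C5 and closes back on N3. Four of its carbons, C4, C7, C1 and C5, are methylene groups, and C6 is a stereocentre holding a single hydrogen. C5 lies between the two substituted ring atoms, while C4, C7 and C1 form the unsubstituted stretch on the other side. The source of both energies and geometries is the neural network potential OrbMol v2.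

The drawing leaves several matters open. How does C2 stand on C6 before the motion begins? What form does the ring reach when it leaves the chair? How much does the ring pucker change along the way? Does N3 keep the same geometry at all three points? How tall is the barrier, and where does the step end?

C2 on C6 is axial in the starting chair. From the chair the ring passes to a twist-boat. The total pucker of the ring is 0.57 Å in the chair, 0.56 Å at the top and 0.76 Å in the twist-boat. In the chair the angle sum at N3 is about 345°, at the top 355°, in the twist-boat about 350°.

Gas-phase electronic energy is meant, counted from the starting form. The ring meets a 9.7 kcal/mol barrier on its way to the top. A single starting conformer underlies the barrier. The step ends 5.3 kcal/mol above its start. Crossing the top again takes 4.4 kcal/mol for the reverse step. The potential approximates ωB97M-V in def2-TZVPD. A chair with an axial group need not be the lower of the ring's two chairs. Other ways out of this chair, and the other chair, were not computed.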